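Let us begin with what the forecaster could see, and what not. It had the drawn structures, the list of changing bonds, and the question. It had no number from any calculation. We put the same thing on the board: `O[CH:4]([OH:2])[CH:9]1CCNC1>>O[CH:4]=[O:2].C1C[CH2:9]CN1`.

We read the drawing ourselves. In the reactant `O[CH:4]([OH:2])[CH:9]1CCNC1`, C4 carries two hydroxyl groups, one hydrogen and the ring carbon C9. O2 belongs to one of those hydroxyl groups and bears H2. C9 sits in a five-membered ring that holds one nitrogen. The products are `[O:2]=[CH:4]O` and `[CH2:9]1CCNC1`. Between the two drawings, O2-H2 breaks, C4-C9 breaks, and C9-H2 forms. C4-O2 rises to a double bond. The four reacting atoms O2, H2, C9 and C4 make a ring of four at the saddle point.

Now the reasoning from the structures alone. The forecaster reasoned that a hydrogen handed from oxygen to carbon inside a four-membered ring would have angles far from linear. It reasoned that C4-C9 should be largely broken before C9 could accept H2, so that bond breaking would be paid for before the new bond to hydrogen and the new carbonyl gave much back. The forecaster thought that the second hydroxyl group on C4 might help the developing carbonyl somewhat, and that the ring might help C9 somewhat. In the forecaster's view neither effect could change the cost of the four-membered arrangement by much, and a high barrier was expected. On the balance of bonds, the forecaster judged that what is given up and what is won should be roughly even. The forecaster concluded that the transition state should therefore be central. It pictured O2-H2 as elongated, and it expected C9-H2 to be still long.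

Next we turn to the calculation.

The RGD1 data set reports no path followed from this saddle point at a DFT level; it assigned the saddle point to this reaction with a trained classifier. The saddle point and the energies are the set's: electronic energies at B3LYP-D3/TZVP in the gas phase, each side as the set optimised it, each molecule on its own. Ours, at B3LYP-D3(BJ)/def2-SVP on the set's geometries, are the bond orders (Wiberg, IAO basis) and the IAO charges.

We look at the geometry of the four-membered ring. The saddle point shows 1.49 Å for C9-H2 and 1.23 Å for O2-H2 and 2.17 Å for C4-C9 at the transition state. The bond orders belong beside these lengths: the calculation gives C9-H2 with a bond order of 0.26, O2-H2 with a bond order of 0.36 and C4-C9 with a bond order of 0.36. For the bond that becomes the carbonyl it gives C4-O2 with a bond order of 1.16. On how far each bond has come: C9-H2 has made 27% of its change in bond order, and O2-H2 has made 58% of its change in bond order. For the carbon-carbon bond, C4-C9 has made 63% of its change in bond order. On the new bond to hydrogen against the carbon-carbon bond: at the transition state, C9-H2 is less advanced than C4-C9. On the two bonds that H2 takes part in: at the transition state, O2-H2 is further along than C9-H2. Over all three, on average the three forming and breaking bonds stand at 49% of their change in bond order at the transition state.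

What do the charges around the ring look like? The calculation puts 0.34 e on H2 and -0.34 e on C9. On the other two corners it puts -0.60 e on O2 and 0.41 e on C4.

Now the energies, one at a time. The calculation gives a 77.1 kcal/mol barrier above the reactant. For the balance between the two sides it gives a reaction energy that comes to 3.4 kcal/mol. For the way back it gives a reverse barrier of 73.7 kcal/mol above the separate products.

We go through the items one by one. On the barrier: the blind forecast of 75.0 kcal/mol for the barrier came out 2.1 kcal/mol too low. On the position of the transition state: the blind forecast that the transition state would be central holds: this is a central transition state. On the forming bond to hydrogen: the blind forecast of 1.50 Å for C9-H2 at the transition state came out 0.01 Å too long, which counts as a hit. On the breaking bond to hydrogen: the forecast of 1.25 Å for O2-H2 came out 0.02 Å too long, which counts as a hit.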